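`COC(=O)[C:1](C(C)=O)=[N+:2]=[N-:6].C[C:3]#[C:4]Br`

Let us put the bonds on the board, by their labels. C1-C3 forms and N6-C4 forms. Those are the two new bonds, and nothing that is drawn as a bond in the starting materials breaks outright. The whole reaction is `COC(=O)[C:1](C(C)=O)=[N+:2]=[N-:6].C[C:3]#[C:4]Br>>COC(=O)[C@@:1]1(C(C)=O)[N:2]=[N:6][C:4](Br)=[C:3]1C`.

We take the diazo partner next, `COC(=O)[C:1](C(C)=O)=[N+:2]=[N-:6]`. C1 carries a methyl ester group and an acetyl group, and it is joined to N2, which bears the formal positive charge. N6 is the terminal nitrogen with the formal negative charge. The other partner is the bromoalkyne `C[C:3]#[C:4]Br`, where C3 holds the methyl group and C4 holds the bromine. In the product `COC(=O)[C@@:1]1(C(C)=O)[N:2]=[N:6][C:4](Br)=[C:3]1C` we read a five-membered ring that runs C1, N2, N6, C4, C3 and back to C1. C1 is now bonded to four atoms and is a stereocentre. C1-N2 drops to a single bond. The triple bond C3-C4 is drawn as a double bond in the ring. At the saddle point the reacting atoms form a ring of five atoms.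

What do we want to know? How does the energy run as the two ends of the diazo unit meet the two alkyne carbons? Where on that run does the transition state lie? How far have the two new bonds come there, one set against the other? And how high is the barrier?

We need our conventions on the board: the level is B3LYP-D3(BJ)/def2-SVP in the gas phase and the energies are given in electronic energy, unless something else is named; a barrier is counted from the complex of the two partners. Also, bond orders are Wiberg bond orders in the IAO basis.

As to the shape of the profile, the path has a single stage. We now walk along it from the reactant end and stop on the way up, with our eyes on the two gaps that have to close, from C1 to C3 and from N6 to C4. There, 26% into the stretch of the path in which the bonds change, the electronic energy at B3LYP-D3(BJ)/def2-SVP in the gas phase stands at 24.6 kcal/mol above the complex of the two partners; C1-C3 is 2.43 Å long (bond order 0.18), N6-C4 is 2.24 Å long (0.23).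

The next thing to look for is the top itself. In the calculation, the transition state lies at 34% of the stretch of the path in which the bonds change, and judged by how far the bond changes have come, the transition state is early. Which of the two new bonds has come further at that place? Here N6-C4 and C1-C3 are about equally far along at the transition state. We can also ask where each bond passes its own midpoint: C1-C3 is half changed at 54% of the stretch of the path in which the bonds change, and N6-C4 is half changed at 51% of that stretch.

Now we go over to the product side and watch the same two contacts again, together with the energy set against the complex. At our second stop, 76% into the stretch of the path in which the bonds change, the electronic energy at B3LYP-D3(BJ)/def2-SVP in the gas phase stands at 0.6 kcal/mol below the complex of the two partners; C1-C3 is 1.87 Å long (bond order 0.75), N6-C4 is 1.69 Å long (0.86).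

That leaves the height of the pass. On the path's own surface the calculation finds a barrier in electronic energy above the complex of the two partners at B3LYP-D3(BJ)/def2-SVP in the gas phase that comes to 25.4 kcal/mol. A single point on the same geometries yields a barrier in electronic energy above the complex of the two partners at ωB97M-V/def2-TZVP//B3LYP-D3(BJ)/def2-SVP in the gas phase that comes to 28.0 kcal/mol.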